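`CCO/[CH:8]=[CH:1]/[CH2:9][O:3][CH:6]=[CH2:4]`

Let us begin with the bonds. C4-C8 forms, and O3-C9 breaks. Around them the drawn structures show the rest of the reshuffle: C6-O3 rises to a double bond and C9-C1 rises to a double bond, while C4-C6 drops to a single bond and C1-C8 drops to a single bond. We write the starting material as `CCO/[CH:8]=[CH:1]/[CH2:9][O:3][CH:6]=[CH2:4]` and what it turns into as `CCO[C@@H:8]([CH2:4][CH:6]=[O:3])[CH:1]=[CH2:9]`.

Reading the labels around, C8 carries the ethoxy group and is joined to C1, C1 to C9, C9 to O3, O3 to C6, and C6 to the terminal methylene C4. So the chain has two ends, C4 and C8, and linking them while the bond at O3 opens turns a vinyl ether into an aldehyde. C8 becomes a stereocentre, still holding its ethoxy group, now next to a vinyl group made of C1 and C9.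

At the saddle point the reacting atoms form a ring of six atoms, and its shape is a chair. That saddle point and the minima on both sides of it are optimised at B3LYP-D3(BJ)/def2-SVP; every other level we put on the board is a single point on those geometries.

What do we want to know? How high is the barrier at the geometry's own level? What does each of the other levels give for the same step? And by how much does each of them differ from the starting value?

A convention comes before any energy: energies are given in electronic energy at B3LYP-D3(BJ)/def2-SVP in the gas phase, unless something else is named, and a barrier is counted from the reactant at its lowest located minimum.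

For the barrier, taking the levels by name one after another, on the geometries optimised at B3LYP-D3(BJ)/def2-SVP, the saddle point's and those of the minima on both sides, the barrier in electronic energy above the reactant at its lowest located minimum in the gas phase comes to 27.7 kcal/mol at B3LYP-D3(BJ)/def2-SVP, 31.1 kcal/mol at PBE0-D3(BJ)/def2-SVP, 29.9 kcal/mol at PBE0-D3(BJ)/def2-TZVP and 34.7 kcal/mol at ωB97X-D/def2-SVP.

The reaction energies get their own corner of the board. At the geometry's own level we have a reaction energy of -11.1 kcal/mol in electronic energy between the separate, relaxed molecules of the two sides at B3LYP-D3(BJ)/def2-SVP in the gas phase. Next we write a reaction energy of -11.6 kcal/mol in electronic energy between the separate, relaxed molecules of the two sides at PBE0-D3(BJ)/def2-SVP//B3LYP-D3(BJ)/def2-SVP in the gas phase. Below it stands a reaction energy of -11.2 kcal/mol in electronic energy between the separate, relaxed molecules of the two sides at PBE0-D3(BJ)/def2-TZVP//B3LYP-D3(BJ)/def2-SVP in the gas phase. The fourth entry is a reaction energy of -12.7 kcal/mol in electronic energy between the separate, relaxed molecules of the two sides at ωB97X-D/def2-SVP//B3LYP-D3(BJ)/def2-SVP in the gas phase.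

Now the shifts, in the same order of levels. In electronic energy in the gas phase, the change from B3LYP-D3(BJ)/def2-SVP to PBE0-D3(BJ)/def2-SVP//B3LYP-D3(BJ)/def2-SVP raises the barrier, counted from the reactant at its lowest located minimum, by 3.4 kcal/mol. In electronic energy in the gas phase, the change from B3LYP-D3(BJ)/def2-SVP to PBE0-D3(BJ)/def2-TZVP//B3LYP-D3(BJ)/def2-SVP raises the barrier, counted from the reactant at its lowest located minimum, by 2.2 kcal/mol. In electronic energy in the gas phase, the change from B3LYP-D3(BJ)/def2-SVP to ωB97X-D/def2-SVP//B3LYP-D3(BJ)/def2-SVP raises the barrier, counted from the reactant at its lowest located minimum, by 7.0 kcal/mol.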